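What happens to the bonds in `C[C:4](N)([N:5]=[CH2:1])[C:2](=O)O>>C[C:4](N)=[N+:5]=[CH-:1].O=[CH:2]O`, and how far does its barrier depend on the kind of calculation?

The bond C2-H1 has to be made, the bonds C1-H1 and C4-C2 have to be broken, and C4-N5 rises to a double bond. What is called its class here: steps of two public data sets, computed anew, whose bonds form, break and change in order between the same elements and in the same pattern as this one's.

Let us read the left side slowly. The reactant is one neutral molecule, an amino acid whose alpha carbon, C4, carries four groups: a methyl group, an amino group, the carboxylic acid carbon C2 and the imine nitrogen N5. C4 bears no hydrogen. N5 is joined by a double bond to C1, and C1 is a methylene end with two hydrogens, one of which is H1. C2 has its carbonyl oxygen and its hydroxyl group, and it bears no hydrogen either. The chain between the two carbons runs C1, N5, C4, C2, so H1 starts at one end of this chain and has to arrive at the other.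

One molecule goes in and two come out. C2 leaves as formic acid, in which it bears H1 beside its carbonyl oxygen and its hydroxyl group. The other fragment is a neutral chain with two formal charges: N5 is drawn with a positive charge and double bonds to both C4 and C1, C1 is drawn with a negative charge and keeps one hydrogen, and C4 keeps its methyl and amino groups.

The geometries come from B3LYP-D3(BJ)/def2-SVP; the barriers, electronic energies in the gas phase, count from the minimum at the reactant end of the path. At M06-2X/def2-TZVP this step's barrier is 61.8 kcal/mol, at ωB97M-V/def2-TZVP 61.7 kcal/mol: a move by -0.1 kcal/mol. Its class, 48 steps computed alike, has a median of +0.3 kcal/mol for that change, with eight of ten from -0.4 kcal/mol to +1.1 kcal/mol: this step lies inside that span. The class's median move, +0.3 kcal/mol, is small: what counts on a next step of this class computed alike is the allowance: the barrier at M06-2X/def2-TZVP with the median added came within 0.8 kcal/mol of the barrier at ωB97M-V/def2-TZVP in eight of ten or more of these steps. This step's own sum, 62.1 kcal/mol, misses its barrier at ωB97M-V/def2-TZVP by 0.4 kcal/mol: within the allowance; with nothing added the two barriers lie 0.1 kcal/mol apart; this step is one of the 48 steps counted.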